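`C/N=[C:7](/C)[CH2:2][C:6](N)=[O:9]`

Two bonds carry the step: C7-O9 forms and C7-C2 breaks. In the reactant `C/N=[C:7](/C)[CH2:2][C:6](N)=[O:9]`, the imine carbon C7 is bonded to the methylene carbon C2, and C2 is bonded to the amide carbon C6, which bears the amino group and the oxygen O9. In the product `C/N=[C:7](/C)[O:9][C:6](N)=[CH2:2]`, C7 is attached to O9, and C2 has become a terminal methylene end. The imine carbon, with its methyl group and its nitrogen substituent unchanged, thus moves from one end of the three-atom unit C2, C6, O9 to the other end. The two bonds inside that unit adjust in the same step. C6-C2 rises to a double bond. C6-O9 drops to a single bond. At the saddle point the reacting atoms C7, C2, C6 and O9 form a ring of four atoms.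

The saddle point and the minima on both sides of it were optimised at B3LYP-D3(BJ)/def2-SVP in the gas phase; each further level enters as a single point on those structures. Two questions are open. How does the barrier of this step respond when the dispersion term is taken away? What does a change of level do to it?

A convention is needed for the energies: energies are given in electronic energy at B3LYP-D3(BJ)/def2-SVP in the gas phase, unless something else is named, and a barrier is counted from the minimum at the reactant end of the path. For the dispersion term, the calculation finds that at B3LYP-D3(BJ)/def2-SVP, in electronic energy, the D3(BJ) dispersion term moves the barrier, counted from the minimum at the reactant end of the path, by 0.6 kcal/mol, which counts as about the same. For the remaining level, set against B3LYP-D3(BJ)/def2-SVP, ωB97M-V/def2-TZVP//B3LYP-D3(BJ)/def2-SVP raises the barrier, counted from the minimum at the reactant end of the path, by 2.5 kcal/mol, both in electronic energy in the gas phase.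

How high, then, is the barrier itself at each of the three levels? For the migration of C7 from C2 to O9, with the saddle point and the minima on both sides kept as optimised at B3LYP-D3(BJ)/def2-SVP, the barrier in electronic energy above the minimum at the reactant end of the path in the gas phase comes to 63.0 kcal/mol at B3LYP-D3(BJ)/def2-SVP, 63.6 kcal/mol at B3LYP/def2-SVP and 65.5 kcal/mol at ωB97M-V/def2-TZVP.

There remains the energy difference between the two ends of the path. At the level of the geometry the computed result is a reaction energy of 24.6 kcal/mol in electronic energy between the minima at the two ends of the path at B3LYP-D3(BJ)/def2-SVP in the gas phase. Leaving out the dispersion term yields a reaction energy of 24.0 kcal/mol in electronic energy between the minima at the two ends of the path at B3LYP/def2-SVP//B3LYP-D3(BJ)/def2-SVP in the gas phase. The third level assigns the step a reaction energy of 23.9 kcal/mol in electronic energy between the minima at the two ends of the path at ωB97M-V/def2-TZVP//B3LYP-D3(BJ)/def2-SVP in the gas phase.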